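Start with what has to be made and broken in `[H]/[N:3]=[C:4](\N)[C:8]1(C)N[CH:1]1[CH2:6]N>>C[C:8](N/[CH:1]=[CH:6]/N)=[C:4](N)[NH2:3]`: N3-H6 forms, C6-H6 breaks and C8-C1 breaks. The steps of its class are taken from two public data sets and computed anew: those in which the same pattern of bonds between the same elements forms, breaks and changes in order. The left side is an aziridine with an amidine on it, the right side is an isomer of it, and neither carries a formal charge. The three-membered ring consists of C8, C1 and an unlabelled nitrogen that bears one hydrogen. C8 bears a methyl group and C4, and so has no hydrogen of its own. C4 is the amidine carbon: it has a double bond to N3, which bears one hydrogen, and a single bond to an amino group. C1, the other ring carbon, bears one hydrogen and C6. C6 is a methylene carbon with an amino group on it, and H6 is one of its two hydrogens. Reading along the molecule from the imine end gives the chain N3, C4, C8, C1, C6, with H6 on C6. At the saddle point those five atoms and H6 form a ring of six atoms. H6 passes from C6 to N3, and the three-membered ring opens at C8-C1. Three bonds change order in the same step: C1-C6 rises to a double bond, C4-C8 rises to a double bond and C4-N3 drops to a single bond. What is new in the product is an open chain: the former ring nitrogen, still bearing its hydrogen, links C8 to C1, and the new double bond from C1 to C6 has that nitrogen and the amino group of C6 drawn trans across it. C1 and C6 each bear one hydrogen. C8 bears the methyl group and that nitrogen, and C4 now bears two amino groups, one of them N3 with the former H6 on it. Electronic energies in the gas phase, barriers from the minimum at the reactant end of the path; both levels on geometries from B3LYP-D3(BJ)/def2-SVP. At B3LYP/def2-SVP this step's barrier is 39.4 kcal/mol, at B3LYP-D3(BJ)/def2-SVP 40.1 kcal/mol: a move by +0.7 kcal/mol. Eight of ten of the 41 steps of its class computed alike show a move between -1.3 kcal/mol and -0.3 kcal/mol, with a median of -0.8 kcal/mol: this step lies over the upper end of that span. A next step of this class computed alike: its barrier at B3LYP/def2-SVP plus the class's median, give or take 0.5 kcal/mol, is what to expect at B3LYP-D3(BJ)/def2-SVP: it held in eight of ten or more of these steps. This step's own sum, 38.6 kcal/mol, misses its barrier at B3LYP-D3(BJ)/def2-SVP by 1.5 kcal/mol: more than the allowance; taken as it is, the barrier at B3LYP/def2-SVP misses that at B3LYP-D3(BJ)/def2-SVP by 0.7 kcal/mol; this step is one of the 41 steps counted.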